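`CCC[CH2:7][OH:5].CCC[N:6]=[CH2:3]>>CCC[CH:7]=[O:5].CCC[NH:6][CH3:3]`

`CCC[CH2:7][OH:5].Fc1cc(F)cc([N:6]=[CH2:3])c1>>CCC[CH:7]=[O:5].Fc1cc(F)cc([NH:6][CH3:3])c1`

The two reactions drawn here belong to one class: read from left to right, each is an uncatalysed transfer of two hydrogens from an alcohol to an imine.

The alcohol is the same in the propyl member and the 3,5-difluorophenyl member: butanol, a straight chain of four carbons that ends in C7. This end carbon carries two hydrogens, one of them named H7, and the oxygen O5, which in turn carries H5. The second molecule in each member is an imine with a methylene end: C3 holds two hydrogens and is double-bonded to N6, and N6 holds one further group. The bond changes are the same in the two reactions. H7-C3 and H5-N6 form; H7-C7 and O5-H5 break. As drawn, C7-O5 rises to a double bond and C3-N6 drops to a single bond.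

The one group that is changed is the substituent on N6, so it sits directly on a reacting atom, one that gains a bond to H5. In the propyl member it is a straight chain of three carbons. In the 3,5-difluorophenyl member it is a six-membered carbon ring joined to N6 through one ring carbon, with a fluorine atom on each of the two ring carbons one atom removed from that position. The alcohol becomes butanal in each member. The imine becomes an amine in which N6 bears the former H5, the unchanged substituent and a methyl group built from C3 and the former H7.

The numbers compared are barriers at B3LYP-D3(BJ)/def2-SVP in the gas phase; each structure is optimised at B3LYP-D3(BJ)/def2-SVP, and the harmonic frequencies are computed on it at the same level; two barriers that lie 1.0 kcal/mol or less apart count as too close to call; a barrier means, for both members, the height above the separated molecules; 298.15 K and 1 atm, ideal gas, are the conditions of the free energies; two freely moving molecules have become one body at the saddle point, which trades translation and rotation for vibration, and the free energy counts this trade where the electronic energy does not.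

In electronic energy the calculation gives 18.3 kcal/mol for the propyl member and 14.2 kcal/mol for the 3,5-difluorophenyl member: the 3,5-difluorophenyl member has the lower barrier, by 4.1 kcal/mol.

The propyl member's barrier stands at 28.7 kcal/mol and the 3,5-difluorophenyl member's at 24.4 kcal/mol in free energy: the 3,5-difluorophenyl member has the lower barrier, by 4.3 kcal/mol.

Going from electronic energy to free energy, the barrier of the propyl member moves by +10.4 kcal/mol, that of the 3,5-difluorophenyl member by +10.2 kcal/mol; the 3,5-difluorophenyl member's barrier less the propyl member's makes a gap of -4.1 kcal/mol before the change and of -4.3 kcal/mol after, a move of 0.2 kcal/mol.

With 192 pairs of 189 reactions of this class counted, a barrier's move has a median size of 10.4 kcal/mol, a gap's move one of 0.4 kcal/mol, and eight of ten gaps move by no more than 1.0 kcal/mol; of the 103 pairs whose gap is called in electronic energy, the order in free energy is the same in 88, the reverse in none and too close to call in 15; this pair is among those counted.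

Turning to a further pair of the class, what the gap is in electronic energy serves as the estimate in free energy, and eight of ten stay within 1.0 kcal/mol of that; against a gap's 0.4 kcal/mol, a barrier's own median move is 10.4 kcal/mol: twice as much or more; none of these numbers says how accurate the harmonic treatment is.

For this pair the gap's move is 0.2 kcal/mol: within the 1.0 kcal/mol that covers eight cases of ten; the 3,5-difluorophenyl member has the lower barrier in electronic energy and in free energy alike: the order holds.

How often such an estimate holds was counted on some computed cases of the class; for further cases it may hold less often.

With the geometries unchanged, a better level, ωB97M-V/def2-TZVP, gives electronic barriers of 29.3 kcal/mol for the propyl member and 25.2 kcal/mol for the 3,5-difluorophenyl member.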